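The question is which bonds change in `O=[N+]([O-])c1ccc([C@@:1]2(C(F)(F)F)[CH2:8][C:3](=O)[O:9]2)cc1>>O=[C:3]=[CH2:8].O=[N+]([O-])c1ccc([C:1](C(F)(F)F)=[O:9])cc1`, what stands on each side, and where the step stands in its class. C8-C1 and O9-C3 break, while C8-C3 rises to a double bond and C1-O9 rises to a double bond. As drawn, from left to right, this step is a [2+2] cycloreversion of a beta-lactone to a ketene and a carbonyl compound. The reactant is `O=[N+]([O-])c1ccc([C@@:1]2(C(F)(F)F)[CH2:8][C:3](=O)[O:9]2)cc1`, a beta-lactone. Its ring is four-membered and holds three carbon atoms and one oxygen atom. In that ring, C1 is bonded to C8, C8 to C3, C3 to O9 and O9 to C1. C3 is the carbonyl carbon of the lactone, and its carbonyl oxygen stands outside the ring. C8 is a methylene carbon with two hydrogens. C1 carries two substituents outside the ring: a trifluoromethyl group and a benzene ring with a nitro group para to C1. As drawn, C1 is a stereocentre. Between atoms that stand apart in the reactant, no bond forms. Two molecules stand on the product side. One is the ketone `O=[N+]([O-])c1ccc([C:1](C(F)(F)F)=[O:9])cc1`, in which O9 is the carbonyl oxygen on C1, and C1, with the trifluoromethyl group and the nitro-substituted benzene ring as its other partners, is no stereocentre. The other is the ketene `O=[C:3]=[CH2:8]`, in which C8 is a methylene end and C3 is bonded to C8 and to its carbonyl oxygen. Reaction energies are differences between the separate, relaxed molecules of the two sides; electronic energies in the gas phase are used throughout; one set of geometries, optimised at B3LYP-D3(BJ)/def2-SVP, serves both levels. This step's reaction energy reads 26.3 kcal/mol at B3LYP/def2-SVP and 31.8 kcal/mol at B3LYP-D3(BJ)/def2-SVP, a shift of +5.5 kcal/mol. For this class (167 counted steps), the same change of level shifts the reaction energy by +5.4 kcal/mol in the median, by +3.8 kcal/mol to +6.6 kcal/mol in eight of ten; this step, one of those counted, lies inside that span. On a further step of the class, its reaction energy at B3LYP/def2-SVP plus 5.4 kcal/mol stands for the one at B3LYP-D3(BJ)/def2-SVP, usually to within 1.6 kcal/mol, that span's farthest reach from its median; the margin is on the shift between the two levels alone, not on how accurate either level is. On this step: 26.3 kcal/mol plus 5.4 kcal/mol gives 31.7 kcal/mol; at B3LYP-D3(BJ)/def2-SVP the calculation gives 31.8 kcal/mol, 0.1 kcal/mol away, inside the margin.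

How often such an estimate holds was counted on some computed cases of the class; for further cases it may hold less often.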